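As drawn in `C=C[C:1]#[N+:7][O-:2].CC(=O)C1=CC(=O)[CH:9]=[CH:4]C1=O>>C=C[C:1]1=[N:7][O:2][C@@H:4]2C(=O)C(C(C)=O)=CC(=O)[C@H:9]12`, a vinyl group sits on C1, and each of C9 and C4 bears one hydrogen and has a carbonyl carbon of the quinone ring as its neighbour. The first molecule is a nitrile oxide: C1 is triply bonded to N7, which carries a formal positive charge, and N7 is singly bonded to O2, which carries a formal negative charge. The second molecule is a 1,4-benzoquinone with an acetyl group on one ring carbon. Its six-membered ring holds two carbon-carbon double bonds, and the one that reacts is C9-C4. The other double bond carries the acetyl group: the acetyl-bearing carbon is bonded to the carbonyl carbon next to C4, while the far end of that double bond bears a hydrogen and is bonded to the carbonyl carbon next to C9. Two bonds form, C1-C9 and O2-C4. They close a new ring of five atoms, C1, N7, O2, C4 and C9, in which C4 now bears oxygen and C9 now bears the vinyl-substituted C1; both are drawn as stereocentres. In the same step, C9-C4 drops to a single bond and C1-N7 drops to a double bond.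

This reaction's class has a card (a summary in numbers, counted over reactions of one class), which rests on 35 reactions of our own computing; each is, as drawn, a 1,3-dipolar cycloaddition of a nitrile oxide to an alkene; these reactions all pair a nitrile oxide with a 2-substituted 1,4-benzoquinone; they have 14 to 18 non-hydrogen atoms in all. All energies here are electronic, at ωB97M-V/def2-TZVP//B3LYP-D3(BJ)/def2-SVP in the gas phase, and a barrier is measured from the separated molecules. On the card the middle eight tenths of the barriers run from 6.0 kcal/mol to 11.1 kcal/mol, around a median of 8.8 kcal/mol. The card's test on itself: each member is left out in turn and given the median of the others; the mean absolute error is 1.9 kcal/mol, and 57% of the estimates lie within two kcal/mol. This reaction's own estimate, made without it, is 8.8 kcal/mol. Calculated, this reaction's barrier is 7.8 kcal/mol. Of the card's barriers eight in ten fill a range, and this one lies inside it. The estimate came out 1.0 kcal/mol too high, a miss smaller than the card's mean error of 1.9 kcal/mol. At the saddle point, eight of ten of the card's reactions show C1-C9 at 2.09 Å to 2.20 Å; estimate 2.14 Å, calculation 2.14 Å; eight of ten of the card's reactions show O2-C4 at 2.16 Å to 2.37 Å; estimate 2.26 Å, calculation 2.25 Å.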